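`C/[CH:4]=[CH:3]/[CH:8]=[CH2:9].O=C[C:2](Br)=[CH2:5]`

Note to self, reading the structures as drawn. Both members pair a diene with `[CH2:5]=[C:2](Br)C=O`, whose C2 carries the bromine and the aldehyde group, and whose C5 is a plain methylene end. The diene terminus C9 is a methylene end as well. The other terminus, C4, carries the group that varies: methyl in `[CH2:9]=[CH:8]/[CH:3]=[CH:4]/C`, cyclopropyl in `[CH2:9]=[CH:8]/[CH:3]=[CH:4]/C1CC1`. The one change therefore stands directly on an atom that gains a bond. Two bonds form, C9-C5 and C4-C2, and C8-C3 rises to a double bond, while C9-C8, C3-C4 and C2-C5 drop to single bonds. The product ring has six atoms.

The forecaster pictured a transition state with positive charge spread over C4, C3 and C8. It reasoned that a donor on C4 would stabilize that transition state directly. The forecaster judged cyclopropyl a stronger donor than methyl, since its bent ring bonds would align with the neighbouring pi system much as a double bond would. The larger ring should also carry a mild penalty at C4, with C2 holding both bromine and aldehyde. The forecaster concluded that the cyclopropyl member would have the lower barrier and that the gap would come to a definite figure.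

Energies are given in electronic energy at ωB97M-V/def2-TZVP//B3LYP-D3(BJ)/def2-SVP in the gas phase, unless something else is named, and a barrier is counted from the separated molecules. The members are compared by their exo transition states, and the endo ones are left out. On the order of the two members, the blind forecast that the cyclopropyl member would have the lower barrier holds: the barrier in electronic energy above the separated molecules at ωB97M-V/def2-TZVP//B3LYP-D3(BJ)/def2-SVP in the gas phase for the methyl member, 15.6 kcal/mol, is higher than that for the cyclopropyl member, 14.3 kcal/mol. The blind forecast of 1.5 kcal/mol for the gap by which the cyclopropyl member would lie below the other, both barriers taken in electronic energy above the separated molecules at ωB97M-V/def2-TZVP//B3LYP-D3(BJ)/def2-SVP in the gas phase, came out 0.2 kcal/mol too large, which counts as a hit.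

Written as a difference, the barrier in electronic energy above the separated molecules at ωB97M-V/def2-TZVP//B3LYP-D3(BJ)/def2-SVP in the gas phase of the cyclopropyl member lies 1.3 kcal/mol below that of the methyl member. Keep beside it that the barrier in electronic energy above the separated molecules at B3LYP-D3(BJ)/def2-SVP in the gas phase for the methyl member, 7.7 kcal/mol, is higher than that for the cyclopropyl member, 5.5 kcal/mol.

Now the two transition states, one bond at a time. By bond order is meant the Wiberg bond order in the IAO basis, by charge the IAO charge, at B3LYP-D3(BJ)/def2-SVP. The group stands on C4. The bond to ask about next is C4-C2. In the optimised structures, C4-C2 at the transition state of the cyclopropyl member, 2.89 Å, is longer than that bond at the transition state of the methyl member, 2.78 Å. The other new bond is C9-C5, and it comes with the charges on the four terminal atoms: the two members are about the same in the C9-C5 distance, the charge on C9, the charge on C4, the charge on C5 and the charge on C2, all at the transition state.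

Each member's two new bonds can also be set side by side. At the transition state of the methyl member, C4-C2 is less advanced than C9-C5, with 1.99 Å for C9-C5 and 2.78 Å for C4-C2 at the transition state of the methyl member. C9-C5 is further along than C4-C2 at the transition state of the cyclopropyl member, with 1.98 Å for C9-C5 and 2.89 Å for C4-C2 at the transition state of the cyclopropyl member.

Where on the path do these structures sit? The transition state is early in both members. And where the step ends: the reaction energy in electronic energy between the separate, relaxed molecules of the two sides at ωB97M-V/def2-TZVP//B3LYP-D3(BJ)/def2-SVP in the gas phase for the methyl member, -47.1 kcal/mol, and that for the cyclopropyl member, -46.3 kcal/mol, are about the same.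

How does the barrier go with the C4-C2 distance in this pair?

In this pair the lower barrier in electronic energy above the separated molecules at ωB97M-V/def2-TZVP//B3LYP-D3(BJ)/def2-SVP in the gas phase goes with the longer C4-C2 distance at the transition state.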